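What sits on and next to the reacting atoms of `C[C:9](C)=[C:8]=O.CCC(C)=[C:5]=[O:3]>>CC/C(C)=[C:5]1/[C:9](C)(C)[C:8](=O)[O:3]1`? Both starting molecules are ketenes, and each of C5 and C8 is the middle carbon of one, with a double bond on either side. In `C[C:9](C)=[C:8]=O`, C9 carries two methyl groups and is double-bonded to C8, and the other double bond of C8 goes to an oxygen that bears no label. In `CCC(C)=[C:5]=[O:3]`, C5 is double-bonded to O3 on one side and, on the other, to a carbon that carries a methyl group and an ethyl group. No hydrogen stands on C5, C8 or C9, and none moves in this step.

Which atom of the one molecule meets which atom of the other? The product `CC/C(C)=[C:5]1/[C:9](C)(C)[C:8](=O)[O:3]1` answers that by its connections. C9 is bonded to C5, and C8 is bonded to O3. Two bonds form, then, C9-C5 and C8-O3, both in the same step. C9 ends up with four single bonds: two to its methyl groups, one to C8 and one to C5.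

What becomes of the double bonds at these atoms? C9-C8 drops to a single bond, and C5-O3 drops to a single bond. C8 keeps its double bond to the unlabelled oxygen, and C5 keeps its double bond to the carbon with the methyl and ethyl groups. The two ketenes thus react through different ends: the one with two methyl groups through its carbon-carbon double bond, the one with the ethyl group through its carbon-oxygen double bond.

What ring results? The product holds a four-membered ring of three carbons and one oxygen. The ring oxygen stands between the carbonyl carbon and the ring carbon that carries the double bond outside the ring.

How high is the barrier of this step?

No structure was relaxed in a solvent: each number there rests on single points at the gas-phase geometries and is set against the gas phase; energies are electronic, at B3LYP-D3(BJ)/def2-SVP, the barrier counted from the complex of the two partners; 0.5 kcal/mol or less counts as about the same.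

In the calculation, the step that joins C9 to C5 and C8 to O3 has a barrier of 27.3 kcal/mol in the gas phase.

The conductor-like model lowers the barrier by 5.2 kcal/mol in acetonitrile and lowers it by 2.7 kcal/mol in toluene.

SMD lowers the barrier by 5.0 kcal/mol in acetonitrile and lowers it by 2.1 kcal/mol in toluene.

For toluene SMD leaves the barrier 0.6 kcal/mol above the conductor-like model's, the larger of the two gaps between the models.

The charges are IAO charges.

The labelled atoms are the two middle ketene carbons C5 and C8, the oxygen O3 and the carbon C9 with its two methyl groups; C9-C5 and C8-O3 form, while C9-C8 and C5-O3 each drop to a single bond.

At the transition state the labelled atoms bear about as much charge, signs aside, as at the reactant end of the path.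

In every 100 steps computed alike whose labelled atoms bear about as much charge, signs aside, at the transition state, acetonitrile in the conductor-like model lowers the barrier in 51, raises it in 16 and leaves it about the same in 33: this step belongs to the 51 with the lower barrier; in SMD acetonitrile lowers this step's barrier.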